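Which bonds have to be made and broken in `C[Si](C)(C)C[C:1](=[CH2:3])[N-:8][N+:2]#[C:9]C>>C[Si](C)(C)C[C:1]1=[N:8][N:2]=[C:9](C)[CH2:3]1`? The step drawn here, read from left to right, is a 1,5-electrocyclisation of an N-vinyl nitrile imine.

One bond has to be made: C9-C3, which joins the carbon bearing the methyl group to the methylene end of the vinyl group. No bond has to be broken outright, and no atom leaves its partner. Drawn bond orders change as well: C1-C3 drops to a single bond, N8-C1 rises to a double bond, and C9-N2 drops from a triple to a double bond.

What are the two molecules? The reactant is an open chain, neutral overall, with a formal negative charge on N8 and a formal positive charge on N2. N8 links C1 of the vinyl group to N2, and N2 carries the triple bond to C9. The product is a five-membered ring with two adjacent nitrogen atoms and no formal charges. It runs from C1 through N8, N2, C9 and C3 back to C1.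

What sits at the reacting atoms? C9 carries a methyl group, and C1 carries a trimethylsilylmethyl group. C3 carries two hydrogen atoms.

The comparison is of electronic energies in the gas phase; the two levels differ in how the energy is computed, not in the structures: the geometries are those of B3LYP-D3(BJ)/def2-SVP; reaction energies are differences between the reactant and the product, each at its lowest located minimum. From B3LYP-D3(BJ)/def2-SVP to ωB97M-V/def2-TZVP this step's reaction energy goes from -40.9 kcal/mol to -51.7 kcal/mol; that is a shift of -10.8 kcal/mol. In this class, with 133 steps counted, the median shift is -11.2 kcal/mol and eight of ten fall between -12.4 kcal/mol and -10.3 kcal/mol; this step, one of those counted, lies inside that span. For a further step in this class, take 11.2 kcal/mol off the value at B3LYP-D3(BJ)/def2-SVP, and the result estimates that step's reaction energy at ωB97M-V/def2-TZVP, give or take 1.2 kcal/mol (how far that span reaches from its median); that margin is on the change of level alone. Applied to this step, the rule turns -40.9 kcal/mol into -52.1 kcal/mol (less 11.2 kcal/mol); at ωB97M-V/def2-TZVP the calculation gives -51.7 kcal/mol; the two values lie 0.4 kcal/mol apart, inside the margin.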